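`N#CC[N:1]=[N+:4]=[N-:3].CS(=O)(=O)[C:5](C)=[CH2:2]>>CS(=O)(=O)[C@:5]1(C)[N:1](CC#N)[N:4]=[N:3][CH2:2]1`

`N#CC[N:1]=[N+:4]=[N-:3].C[C:5](C)=[CH2:2]>>C[C:5]1(C)[N:1](CC#N)[N:4]=[N:3][CH2:2]1`

As drawn, from left to right, either reaction is a 1,3-dipolar cycloaddition of an azide to an alkene.

The single change: the methylsulfonyl member has a methylsulfonyl group on C5 where the methyl member has a methyl group. That group sits directly on a reacting atom, its sulfur bonded straight to C5. The rest of the two drawings is identical. The azide is the same in both: a chain of three nitrogens, N1, N4 and N3, with a formal positive charge on N4, a formal negative charge on N3 and a cyanomethyl group on N1. Each alkene is terminal: C2 is the bare methylene end, and C5, the other end, bears a methyl group in addition to the varied group. Two bonds form: N1-C5 and N3-C2. N1-N4 drops to a single bond, and C5-C2 drops to a single bond; no bond is drawn as breaking. Each product is a five-membered ring of N1, N4, N3, C2 and C5, with a double bond between N4 and N3 and the cyanomethyl group still on N1. The methyl member's product has two methyl groups on C5. In the methylsulfonyl member's product, C5 is a stereocentre, drawn as a single hand.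

A gap is called only where it is larger than 1.0 kcal/mol; every barrier below is computed at B3LYP-D3(BJ)/def2-SVP in the gas phase; both members' barriers are counted from the separated molecules; the geometries come from B3LYP-D3(BJ)/def2-SVP for both kinds of energy, the harmonic frequencies from the same level; the free energies are for 298.15 K, each molecule taken as an ideal gas at 1 atm; the free energy, unlike the electronic energy, counts that two separate molecules give up free motion to reach one saddle point.

In electronic energy the barrier is 5.7 kcal/mol for the methylsulfonyl member and 12.2 kcal/mol for the methyl member; the methylsulfonyl member's is the lower by 6.5 kcal/mol.

In free energy the calculation gives 20.7 kcal/mol for the methylsulfonyl member and 25.6 kcal/mol for the methyl member: the methylsulfonyl member has the lower one, by 4.9 kcal/mol.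

The change from electronic energy to free energy moves the methylsulfonyl member's barrier by +15.0 kcal/mol and the methyl member's by +13.4 kcal/mol: the gap (the methyl member's barrier less the methylsulfonyl member's) goes from +6.5 kcal/mol to +4.9 kcal/mol and so moves by 1.6 kcal/mol.

Taking the counted pairs of the class together, 490 pairs of 505 reactions, the sizes of the moves have these medians: 13.8 kcal/mol for a barrier, 0.5 kcal/mol for a gap; for eight of ten gaps the move is 1.0 kcal/mol or less; the order that is called in electronic energy, in 278 pairs, stands in free energy in 222, is turned round in none and is too close to call in 56; the count holds this pair too.

When a further pair of the class is taken up, the gap in electronic energy stands for the gap in free energy, give or take 1.0 kcal/mol in eight cases of ten; a single barrier is another matter: its median move, 13.8 kcal/mol, is at least twice the gap's, 0.5 kcal/mol; these numbers leave aside how near the harmonic treatment comes to the truth.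

With 1.6 kcal/mol, the move of this pair's gap lies beyond the 1.0 kcal/mol that eight of ten keep; and the order stands: the lower barrier is the methylsulfonyl member's in electronic energy and in free energy.

How often such an estimate holds was counted on some computed cases of the class; for further cases it may hold less often.

Outside that comparison, on the same geometries, the more reliable ωB97M-V/def2-TZVP gives electronic barriers of 14.5 kcal/mol for the methylsulfonyl member and 18.9 kcal/mol for the methyl member.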